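`COC(=O)C[N:4]=[N+:5]=[N-:8].FC(F)(F)[C:3]#[N:9]`

As drawn, the reacting azide nitrogen N4 carries a methylene group, that methylene carries a methyl ester, and the reacting carbon C3 of the partner carries a trifluoromethyl group: `COC(=O)C[N:4]=[N+:5]=[N-:8].FC(F)(F)[C:3]#[N:9]>>COC(=O)C[n:4]1[n:5][n:8][n:9][c:3]1C(F)(F)F`. As drawn, from left to right, this step is a 1,3-dipolar cycloaddition of an organic azide to a cyano group.

On the left stand two separate molecules. One is methyl azidoacetate, whose azide is a chain of three nitrogens, N4, N5 and N8, with a formal plus on the middle atom N5 and a formal minus on the end atom N8. The other is trifluoroacetonitrile, whose cyano group joins C3 to N9 by a triple bond. On the right stands one molecule, a tetrazole: a five-membered ring of four nitrogens and one carbon, drawn with no formal charges. Two new bonds close that ring. N4-C3 forms between the substituted end of the azide and the cyano carbon, and N8-N9 forms between the negatively charged end of the azide and the cyano nitrogen. No bond breaks outright. The triple bond between C3 and N9 becomes a ring bond in the product, and the double bonds between N4 and N5 and between N5 and N8 become ring bonds as well. The ester-bearing methylene and the trifluoromethyl group now stand on neighbouring ring atoms.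

A reaction energy here is the product side's energy less the reactant side's, taken between the separate, relaxed molecules of the two sides; the class is one in which two molecules become one; the level is B3LYP-D3(BJ)/def2-SVP in the gas phase, for geometries and harmonic frequencies too. In electronic energy the reaction energy is -39.1 kcal/mol, with zero-point energy -35.1 kcal/mol: this step's correction comes to +4.0 kcal/mol. The correction is a change in zero-point energy, the energy that every vibration keeps even at absolute zero: where two molecules join, part of their translation and rotation turns into new vibrations, which add to the product side's zero-point energy. Whatever the class, over 30,156 computed steps in which two molecules become one, the largest with 28 non-hydrogen atoms, the median of the corrections is +4.5 kcal/mol and four in five fall between +3.4 kcal/mol and +5.6 kcal/mol; for a step whose class is not counted, that gives the rule by the count of molecules: electronic reaction energy plus 4.5 kcal/mol, margin 1.1 kcal/mol. That margin comes from the classes counted, most of them cycloadditions, and holds less often outside them. +4.0 kcal/mol is the median correction of 31 counted steps of this one class; four in five of them lie from +3.8 kcal/mol to +4.3 kcal/mol; this step's own correction lies inside that range. For a further step of the class: add 4.0 kcal/mol to its electronic reaction energy to obtain the one with zero-point energy; margin 0.3 kcal/mol, and at least four in five of the counted corrections lie that near the median; it is the correction's spread that the margin measures: how accurate the reaction energy is at this level is another matter. For this step the estimate by the count of molecules is -34.6 kcal/mol, the computed value -35.1 kcal/mol: 0.5 kcal/mol away, inside the count's margin of 1.1 kcal/mol. The class's rule on this step: -39.1 kcal/mol plus 4.0 kcal/mol gives -35.1 kcal/mol, which is the computed value to the tenth; of the two the class's rule lands nearer.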